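Two bonds are at stake in `c1cc(C/[C:2](=[O+:7]/[O-:8])[CH2:1]c2ccoc2)co1>>c1cc(C/[C:2]([O:7][OH:8])=[CH:1]/c2ccoc2)co1`: H1-O8 forms and H1-C1 breaks. As drawn, from left to right, this step is a 1,4-shift of a hydrogen from the syn alkyl group of a carbonyl oxide to its end oxygen.

What else has to change in the skeleton? The chain runs C1, C2, O7, O8. In the reactant, C2 is double-bonded to O7, which carries a formal positive charge, and the end oxygen O8 carries a formal negative charge. C1 holds H1 and a furan ring, and C2 bears a furan ring through a methylene group. As drawn, C1-C2 rises to a double bond and C2-O7 drops to a single bond, and the two formal charges are gone from the product.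

How high does the energy stand at the saddle point between these two structures? This one saddle point can be quoted as several numbers, each correct on its own terms, so the terms come here. What follows is electronic energy at ωB97M-V/def2-TZVP on geometries from B3LYP-D3(BJ)/def2-SVP in the gas phase wherever nothing else is named, with each barrier counted from the reactant at its lowest located minimum. On those terms the calculation finds a 19.8 kcal/mol barrier in electronic energy above the reactant at its lowest located minimum at ωB97M-V/def2-TZVP//B3LYP-D3(BJ)/def2-SVP in the gas phase.

Does that number stay put when the energy is taken by other methods on the same geometries? In the calculation, keeping the structures of the saddle point and of the minima on both sides as B3LYP-D3(BJ)/def2-SVP gave them, the barrier in electronic energy above the reactant at its lowest located minimum in the gas phase is 19.6 kcal/mol at B3LYP-D3(BJ)/def2-SVP, 20.9 kcal/mol at B3LYP-D3(BJ)/def2-TZVP, 21.7 kcal/mol at M06-2X/6-311+G(d,p), 17.8 kcal/mol at PBE0-D3(BJ)/def2-SVP and 19.8 kcal/mol at ωB97M-V/def2-TZVP.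

How does each of these stand against the method that produced the geometries? With the functional kept, in electronic energy in the gas phase, the change from B3LYP-D3(BJ)/def2-SVP to B3LYP-D3(BJ)/def2-TZVP//B3LYP-D3(BJ)/def2-SVP raises the barrier, counted from the reactant at its lowest located minimum, by 1.3 kcal/mol. The next comparison exchanges both functional and basis set: in electronic energy in the gas phase, the change from B3LYP-D3(BJ)/def2-SVP to M06-2X/6-311+G(d,p)//B3LYP-D3(BJ)/def2-SVP raises the barrier, counted from the reactant at its lowest located minimum, by 2.1 kcal/mol. The third comparison keeps the basis set: in electronic energy in the gas phase, the change from B3LYP-D3(BJ)/def2-SVP to PBE0-D3(BJ)/def2-SVP//B3LYP-D3(BJ)/def2-SVP lowers the barrier, counted from the reactant at its lowest located minimum, by 1.8 kcal/mol.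

What happens to the barrier once a continuum surrounds the structures? Three computed cases speak to this question. The opening case is going from the gas phase to a conductor-like polarizable continuum model of acetonitrile at B3LYP-D3(BJ)/def2-SVP, in electronic energy, raises the barrier, counted from the reactant at its lowest located minimum, by 2.5 kcal/mol. A second continuum treatment of that solvent comes next: going from the gas phase to the SMD (solvation model based on density) continuum model of acetonitrile at B3LYP-D3(BJ)/def2-SVP, in electronic energy, raises the barrier, counted from the reactant at its lowest located minimum, by 2.3 kcal/mol. The remaining case brings in another solvent: going from the gas phase to a conductor-like polarizable continuum model of toluene at B3LYP-D3(BJ)/def2-SVP, in electronic energy, raises the barrier, counted from the reactant at its lowest located minimum, by 1.3 kcal/mol.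

Where does the step lead? In the product, C2 holds O7, O7 holds O8, and O8 now holds the former H1, and C1 is joined to C2 by the new double bond.

The step has a reaction energy in electronic energy between the minima at the two ends of the path at B3LYP-D3(BJ)/def2-SVP in the gas phase that comes to -14.3 kcal/mol.

The path has a reaction energy in electronic energy between the minima at the two ends of the path at ωB97M-V/def2-TZVP//B3LYP-D3(BJ)/def2-SVP in the gas phase that comes to -15.5 kcal/mol.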